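Student: Here is `C/[N:4]=[C:5](/C)[C:3](O)(O)[OH:9]>>C[N:4]1[C@@:5](C)([OH:9])[C:3]1(O)O`; how far does the barrier of this step depend on the kind of calculation, and what do I allow for on a next step like it?

Tutor: Bonds C3-N4 and C5-O9 have to be made, and C3-O9 has to be broken. Sorted by what happens to the bonds, this step stands with steps that start from one molecule, from a public data set, recomputed alike, in which likewise a carbon-nitrogen bond forms, a carbon-oxygen bond forms, a carbon-oxygen bond breaks and a carbon-nitrogen double bond becomes a single bond. Of a structure only the changing bonds, and which of them have an atom in common, decide on membership; 9 non-hydrogen atoms is the largest member's size. Let us go through the drawing slowly. The reactant is one neutral molecule, an imine. N4 carries a methyl group and its double bond to C5. C5 carries a second methyl group and is joined to C3, and C3 carries three hydroxyl groups, of which O9 is the oxygen of one. The hydroxyl group of O9 therefore passes between two neighbouring carbons, from C3 to C5. C5-N4 drops to a single bond. At the saddle point the reacting atoms form a ring of four atoms: C3, N4, C5 and O9. New in the product is a ring of three atoms, made up of N4, C3 and C5. N4 now bears its methyl group and two ring bonds, C5 bears a methyl group and a hydroxyl group, and C3 bears two hydroxyl groups.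

Electronic energies in the gas phase, barriers from the minimum at the reactant end of the path; both levels on geometries from B3LYP-D3(BJ)/def2-SVP. +1.5 kcal/mol: by so much this step's barrier moves from B3LYP-D3(BJ)/def2-SVP, 64.2 kcal/mol, to ωB97M-V/def2-TZVP, 65.7 kcal/mol. Its class, 74 steps computed alike, has a median of +0.9 kcal/mol for that change, with eight of ten from -3.3 kcal/mol to +3.1 kcal/mol: this step lies inside that span. The class moves by +0.9 kcal/mol in the median, by less than its allowance; on a single step the median may help or not; for a next step of this class computed alike, add the class's median to its barrier at B3LYP-D3(BJ)/def2-SVP and allow 4.2 kcal/mol either way for the barrier at ωB97M-V/def2-TZVP: of the steps counted, eight of ten or more bear that out. Two distances for this step: 1.5 kcal/mol between its barriers at B3LYP-D3(BJ)/def2-SVP and at ωB97M-V/def2-TZVP as they stand, 0.6 kcal/mol once the median is added (65.1 kcal/mol): the latter is within the allowance. This step belongs to the 74 steps counted.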